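Which groups sit on the reacting atoms? In the reaction as drawn, `N#Cc1cccc([C:6](=[O:7])[SiH3:5])c1>>N#Cc1cccc([C:6][O:7][SiH3:5])c1`, one carbon, C6, carries a benzene ring, the carbonyl oxygen O7 and a silyl group whose silicon is Si5. On that ring a cyano group stands meta to C6, with one ring carbon between the two substituted positions.

As drawn, from left to right, this step is a 1,2-shift of silicon from carbon to oxygen in an acylsilane.

What is the molecule on the left? `N#Cc1cccc([C:6](=[O:7])[SiH3:5])c1` is the acylsilane itself, with a double bond between C6 and O7 and with silicon on carbon.

What is the molecule on the right? `N#Cc1cccc([C:6][O:7][SiH3:5])c1` holds the same atoms in a new arrangement. O7 now stands between C6 and Si5. C6 has two bonds and no drawn charge: it is a carbene carbon.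

Which bonds change between the two sides? Si5-O7 forms, a new bond on the product side. Si5-C6 breaks, and that link is absent from the product. C6-O7 drops to a single bond.

How many molecules stand on each side? One stands on the left and one on the right, and neither bears a formal charge.

Everything here is at B3LYP-D3(BJ)/def2-SVP in the gas phase, the geometries and harmonic frequencies too; the two reaction energies told here are taken between the reactant and the product, each at its lowest located minimum, as the product side's energy less the reactant side's; throughout this class one molecule becomes another.

A correction of -0.3 kcal/mol leads from this step's reaction energy of 32.7 kcal/mol in electronic energy to 32.4 kcal/mol with zero-point energy.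

Every vibration keeps some energy even at absolute zero, its zero-point energy; as many molecules leave as entered, and what changes is how stiff the vibrations are.

Whatever the class, over 14,077 computed steps in which one molecule becomes another, the largest with 26 non-hydrogen atoms, the median correction is 0.0 kcal/mol, four in five from -0.9 kcal/mol to +1.8 kcal/mol; where no class is known, nothing is added to the electronic reaction energy; keep a margin of 1.8 kcal/mol.

Set apart as this class, 105 counted steps show a median correction of -0.7 kcal/mol, with -0.9 kcal/mol to -0.3 kcal/mol for four in five; this step lies at the upper end of that range.

For a further step of the class: take 0.7 kcal/mol off its electronic reaction energy to obtain the one with zero-point energy; margin 0.4 kcal/mol, as far as that range reaches from the median; a margin here is on the correction alone, not on the reaction energy's own accuracy.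

On this step the coarser rule adds nothing: 32.7 kcal/mol against 32.4 kcal/mol computed, 0.3 kcal/mol apart, inside the coarser rule's margin of 1.8 kcal/mol.

The class's rule on this step: 32.7 kcal/mol less 0.7 kcal/mol gives 32.0 kcal/mol, 0.4 kcal/mol from the computed 32.4 kcal/mol, inside the class's margin of 0.4 kcal/mol; on this step the rule by the count of molecules is the closer of the two.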